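`CCC[CH2:5][OH:1].c1coc(C[CH:4]=[O:9])n1`

I start with the groups. C5 carries a propyl chain, the hydroxyl oxygen O1 and the hydrogen H5. C4 is an aldehyde carbon, double-bonded to O9, and a single methylene joins it to an oxazole ring. Now the whole step as drawn: `CCC[CH2:5][OH:1].c1coc(C[CH:4]=[O:9])n1>>CCC[CH:5]=[O:1].c1coc(C[CH2:4][OH:9])n1`.

As drawn, from left to right, this step is an uncatalysed transfer of two hydrogens from an alcohol to a carbonyl group.

I commit to the bond changes. H5-C5 breaks and H5-C4 forms. O1-H1 breaks and H1-O9 forms. C5-O1 rises to a double bond, and C4-O9 drops to a single bond.

What would the structures lead one to expect? The forecaster reasoned that a hydride would have to migrate between two carbons that are not bonded to each other. It thought the cyclic arrangement would cost energy and that nothing would polarize the carbonyl enough to help. It judged the pull of the oxazole ring on C4 to be weak across the saturated carbon. The propyl chain on C5 should change little. It expected a costly step between two neutral partners. For the two sides, the forecaster reasoned that most bond contributions would cancel. It thought the heteroaryl group would destabilize the aldehyde slightly and that the alcohol product would relieve this. It concluded that the step should be slightly downhill.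

Now I need numbers. I fix the convention: unless the sentence names something else, read every energy as electronic energy at ωB97M-V/def2-TZVP on geometries from B3LYP-D3(BJ)/def2-SVP in the gas phase and every barrier as measured from the separated molecules. The saddle point stands at a 24.7 kcal/mol barrier at ωB97M-V/def2-TZVP//B3LYP-D3(BJ)/def2-SVP in the gas phase, in electronic energy, above the separated molecules. On the height of the climb, the blind forecast of 40.0 kcal/mol for the barrier in electronic energy above the separated molecules at ωB97M-V/def2-TZVP//B3LYP-D3(BJ)/def2-SVP in the gas phase came out 15.3 kcal/mol too high.

I go through the kinds of energy. Zero-point energy gives a 22.1 kcal/mol barrier at ωB97M-V/def2-TZVP//B3LYP-D3(BJ)/def2-SVP in the gas phase, in electronic energy with zero-point energy, above the separated molecules. Enthalpy gives a 21.5 kcal/mol barrier at ωB97M-V/def2-TZVP//B3LYP-D3(BJ)/def2-SVP in the gas phase, in enthalpy, above the separated molecules.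

The free energy of activation is the gap in Gibbs free energy between the saddle point and the starting state, the quantity a rate constant depends on.

The harmonic treatment brings a 34.0 kcal/mol barrier at ωB97M-V/def2-TZVP//B3LYP-D3(BJ)/def2-SVP in the gas phase, in free energy (harmonic, 1 atm), above the separated molecules. The Grimme treatment of the low modes brings a 35.5 kcal/mol barrier at ωB97M-V/def2-TZVP//B3LYP-D3(BJ)/def2-SVP in the gas phase, in free energy (low modes after Grimme, 1 atm), above the separated molecules. The standard state is the last switch. For the harmonic case I land on a 32.2 kcal/mol barrier at ωB97M-V/def2-TZVP//B3LYP-D3(BJ)/def2-SVP in the gas phase, in free energy (harmonic, 1 M), above the separated molecules. For the Grimme case I land on a 33.6 kcal/mol barrier at ωB97M-V/def2-TZVP//B3LYP-D3(BJ)/def2-SVP in the gas phase, in free energy (low modes after Grimme, 1 M), above the separated molecules.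

Now the zero. A second count gives a 32.2 kcal/mol barrier at ωB97M-V/def2-TZVP//B3LYP-D3(BJ)/def2-SVP in the gas phase, in electronic energy, above the complex of the two partners. The free-energy count from the same complex comes to a 29.4 kcal/mol barrier at ωB97M-V/def2-TZVP//B3LYP-D3(BJ)/def2-SVP in the gas phase, in free energy (low modes after Grimme, 1 atm), above the complex of the two partners. One comparison of the two zeros remains, in the basis used for the geometries.

Counted from the complex of the two partners the barrier in electronic energy at B3LYP-D3(BJ)/def2-SVP in the gas phase is 11.5 kcal/mol higher than counted from the separated molecules. One caution: in a basis of this size each partner borrows the other's basis functions once the two are close, which lowers the complex and the transition state by a few kcal/mol against the separated molecules (basis-set superposition).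

I follow the path to its far end.

The path closes with a reaction energy of -3.3 kcal/mol at ωB97M-V/def2-TZVP//B3LYP-D3(BJ)/def2-SVP in the gas phase, in electronic energy, between the minima at the two ends of the path. The geometry level has a reaction energy of -3.1 kcal/mol at B3LYP-D3(BJ)/def2-SVP in the gas phase, in electronic energy, between the minima at the two ends of the path. The free molecules show a reaction energy of -6.3 kcal/mol at ωB97M-V/def2-TZVP//B3LYP-D3(BJ)/def2-SVP in the gas phase, in electronic energy, between the separate, relaxed molecules of the two sides. The blind forecast of -3.0 kcal/mol for the reaction energy in electronic energy between the separate, relaxed molecules of the two sides at ωB97M-V/def2-TZVP//B3LYP-D3(BJ)/def2-SVP in the gas phase came out 3.3 kcal/mol too high.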